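I start with the drawing and read off what sits where. `[N-:6]=[N+:5]=[O:2].C/[CH:4]=[CH:8]/C1CCC1>>C[C@@H:4]1[N:6]=[N:5][O:2][C@H:8]1C1CCC1` is the cyclobutyl member. C4 carries a methyl group. C8 carries a ring of four carbons. The other partner is `[N-:6]=[N+:5]=[O:2]`, with O2 at one end, N5 in the middle and N6 at the other end. The cyanomethyl member has `C/[CH:4]=[CH:8]/CC#N` as its alkene. There, C8 carries a methylene group that bears a cyano group. That is the one change, and it sits directly on C8, an atom that gains a bond.

I commit to the bond changes now. Two bonds form: O2-C8 and N6-C4. C8-C4 drops to a single bond. O2-N5 drops to a single bond. The product ring holds five atoms: C4, N6, N5, O2 and C8.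

What should the change do? The forecaster reasoned that neither group would conjugate with the double bond. It reasoned that the barrier would depend mainly on how electron-rich the alkene was. The cyclobutyl group should make the alkene slightly richer. The cyano group should draw density away and raise the barrier. The forecaster expected the cyclobutyl member to have the lower barrier. It guessed a size for the gap as well.

What follows is electronic energy at ωB97M-V/def2-TZVP on geometries from B3LYP-D3(BJ)/def2-SVP in the gas phase, with each barrier counted from the separated molecules, wherever nothing else is named. The blind forecast that the cyclobutyl member would have the lower barrier holds: the barrier in electronic energy above the separated molecules at ωB97M-V/def2-TZVP//B3LYP-D3(BJ)/def2-SVP in the gas phase for the cyanomethyl member, 30.2 kcal/mol, is higher than that for the cyclobutyl member, 27.7 kcal/mol. On the size of the gap, the blind forecast of 1.2 kcal/mol for the gap by which the cyclobutyl member would lie below the other, both barriers taken in electronic energy above the separated molecules at ωB97M-V/def2-TZVP//B3LYP-D3(BJ)/def2-SVP in the gas phase, came out 1.3 kcal/mol too small, which counts as a hit. In the calculation, the barrier in electronic energy above the separated molecules at ωB97M-V/def2-TZVP//B3LYP-D3(BJ)/def2-SVP in the gas phase of the cyclobutyl member lies 2.5 kcal/mol below that of the cyanomethyl member.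

Now each transition state, one bond at a time. The change sits on C8. The bond to ask about next is O2-C8, and then N6-C4. The optimised structure shows lengths of 2.12 Å for O2-C8 and 2.01 Å for N6-C4 at the transition state of the cyclobutyl member. The other saddle point has lengths of 2.08 Å for O2-C8 and 2.01 Å for N6-C4 at the transition state of the cyanomethyl member. Setting the two side by side, O2-C8 at the transition state of the cyclobutyl member, 2.12 Å, is longer than that bond at the transition state of the cyanomethyl member, 2.08 Å.

I also want to know how far the bonds have come. By bond order is meant the Wiberg bond order in the IAO basis, at B3LYP-D3(BJ)/def2-SVP. The two members are about the same in the N6-C4 distance, the mean share of their change in bond order that the two forming bonds have made and the synchronicity, all at the transition state. The transition state is early in both members.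

Where does the step end? The reaction energy in electronic energy between the separate, relaxed molecules of the two sides at ωB97M-V/def2-TZVP//B3LYP-D3(BJ)/def2-SVP in the gas phase for the cyanomethyl member, -13.2 kcal/mol, is higher than that for the cyclobutyl member, -15.0 kcal/mol.

One look remains, at the barriers on the level of the geometries. The barrier in electronic energy above the separated molecules at B3LYP-D3(BJ)/def2-SVP in the gas phase for the cyanomethyl member, 24.8 kcal/mol, is higher than that for the cyclobutyl member, 22.3 kcal/mol.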